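`c1ccn[c:3]2[n:8]([c:4]([S:6][C@@H](C)C(O)=O)nc12)-[c:1]1[cH:2]cc(c2[c:7]1cccc2)C1CC1`
`[c:11]12c(N)ncnc1n([n:9][c:13]2-[c:10]1[c:15]2[cH:12]cccc2cc[cH:14]1)CC(C)(CO)C`
`c1c(c(OC)c(cc1Nc1c[n:19]2[c:16](-[c:18]3[c:21]4[cH:22]cn(c4cc[cH:20]3)C)[n:17]nc2cc1)OC)OC`

A five-membered ring with two nitrogens sits fused to a pyridine ring, and that pair meets a naphthalene through the single bond N8-C1: `c1ccn[c:3]2[n:8]([c:4]([S:6][C@@H](C)C(O)=O)nc12)-[c:1]1[cH:2]cc(c2[c:7]1cccc2)C1CC1`, molecule A. The naphthalene carries a cyclopropyl group opposite the join, on the ring that holds C1, and a sulfur on the five-membered ring leads to a carbon with a methyl group and a carboxylic acid. The step, each time, is a biaryl-type turn through the plane. Around N8-C1 of molecule A, C3 belongs to a fused ring, C4 bears a sulfur substituent, C2 bears a hydrogen and C7 belongs to a fused ring. Geometries and energies were computed with the neural network potential OrbMol v2.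

Now swap the partner: a pyrazole ring fused to a pyrimidine ring, an amino group on the pyrimidine, and a chain on a pyrazole nitrogen that runs through a carbon with two methyl groups to a terminal alcohol. A naphthalene hangs on the pyrazole through C10-C13: `[c:11]12c(N)ncnc1n([n:9][c:13]2-[c:10]1[c:15]2[cH:12]cccc2cc[cH:14]1)CC(C)(CO)C`, molecule B. Of the four atoms beside the axis of molecule B, C15 belongs to a fused ring, C14 bears a hydrogen, C11 belongs to a fused ring and N9 is bare.

The third system is a triazole ring fused to a pyridine ring through a shared nitrogen, and the pyridine carries an amino link to a trimethoxyphenyl ring. An indole with a methyl group on its nitrogen attaches by its benzene ring through C18-C16: `c1c(c(OC)c(cc1Nc1c[n:19]2[c:16](-[c:18]3[c:21]4[cH:22]cn(c4cc[cH:20]3)C)[n:17]nc2cc1)OC)OC`, molecule C. Around C18-C16 of molecule C, C20 bears a hydrogen, C21 belongs to a fused ring, N17 is bare and N19 belongs to a fused ring.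

On paper, read the four neighbours first, then see which pairs meet when the rings line up. How do the three barriers rank?

Start at the top of the path for the first drawing. At the transition state C4 of molecule A faces C2 and C3 faces C7. The twist of one ring against the other of molecule A goes from about 85° in the form it leaves to 5° at the saddle point and to about 80° in the form it reaches. On the edge where C4 of molecule A faces C2, the closest contact at the transition state is S6···H2 at 2.17 Å. The measure is gas-phase electronic energy, from the first minimum. That passage costs a barrier of 27.0 kcal/mol for molecule A. Each barrier comes from one starting conformer only. The end of molecule A lies at 0.0 kcal/mol against the start, which counts as level.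

Turn to the naphthalene on the pyrazole. At the saddle point C15 of molecule B faces N9 and C14 faces C11. The twist of one ring against the other of molecule B reads 15° at the transition state, against about 55° in the form it leaves and about 55° in the form it reaches. Where C15 of molecule B passes N9, H12···N9 closes to 2.16 Å at the saddle point. The bill on this path comes to a 13.1 kcal/mol barrier for molecule B. End minus start of molecule B is 0.4 kcal/mol, too little to call one the lower. The potential aims to copy ωB97M-V with def2-TZVPD.

The indole case runs the same way. In the flat form of molecule C C21 lines up with N17, and C20 with N19. The twist of one ring against the other of molecule C moves from about 40° through 1° in the transition state to about 40°. Where C21 of molecule C passes N17, the nearest approach is H22···N17 at 2.38 Å. Its ledger shows a climb of 3.4 kcal/mol to the saddle point for molecule C. The end of molecule C lies at 0.3 kcal/mol against the start, which counts as level. Each molecule has one computed saddle point here, and others may exist.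

Line the three up. Ranked by rising barrier: molecule C, molecule B, molecule A. Keep the drawings side by side here. These are different molecules, so a gap in barrier need not come from the axis alone.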